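The substituents at the reacting atoms of the two ketenes can be read directly from the drawings. In `O=[C:7]=[CH:6]Cl`, C6 carries one chlorine atom and one hydrogen atom and is doubly bonded to C7, and C7 is in turn doubly bonded to an unlabelled oxygen atom. In `CC(C(C)C)=[C:3]=[O:8]`, C3 is the central carbon of the ketene and O8 is its oxygen; the other double bond of C3 runs to an unlabelled carbon atom, which carries a methyl group and an isopropyl group. C3 and C7 each carry two doubly bonded neighbours and nothing else. The product, `C/C(C(C)C)=[C:3]1\[C@H:6](Cl)[C:7](=O)[O:8]1`, holds a four-membered ring made of C3, C6, C7 and O8. As drawn, from left to right, this step is a [2+2] cycloaddition of two ketenes to a 4-alkylidene beta-lactone (the diketene type).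

The step joins the two ketenes at two sites. C6-C3 forms between the chlorine-bearing carbon of one ketene and the central carbon of the other. C7-O8 forms between the central carbon of the chlorine-bearing ketene and the oxygen of its partner. C6-C7 drops to a single bond, and C3-O8 drops to a single bond. The chlorine-bearing ketene thus reacts through its carbon-carbon double bond, and its partner through its carbon-oxygen double bond. The unlabelled oxygen stays doubly bonded to C7, which in the product also has C6 and O8 as ring neighbours; C7 and O8 are therefore part of the ester group of the lactone. O8, bonded to C3 alone in the ketene, stands between C3 and C7 in the ring. The double bond from C3 to the carbon bearing the methyl and isopropyl groups stays in place and lies outside the ring in the product, as the alkylidene group on C3. C6 keeps its chlorine and hydrogen atoms and becomes a ring carbon with four different neighbours; the product is drawn with one configuration at C6 and one geometry at the alkylidene double bond. No atom is lost in the step, and no hydrogen atom moves: the product holds every atom of the two ketenes.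

Counted from the complex of the two partners, the energies are electronic, at B3LYP-D3(BJ)/def2-SVP in the gas phase; how far a bond has come is measured by the share made of its change in Wiberg bond order from end to end of the path. The barrier comes to 23.0 kcal/mol, the reaction energy to -30.7 kcal/mol. The saddle point has C6-C3 at 2.03 Å (bond order 0.38) and C7-O8 at 2.08 Å (bond order 0.23). The 251 steps of its class, computed alike, have a median of 33% for how far the two forming bonds have come at the saddle point, and eight of ten lie between 26% and 44%; here it is 30% on the mean: this step lies inside that span. Halved at the median of their reaction energies, -30.8 kcal/mol, these steps show a median of 28% at the saddle points of the more downhill half and of 39% in the other half: in this class the bonds have come less far at the saddle points of the more downhill steps; this step is of the less downhill half. Three classes, computed alike and ordered by their median reaction energies, each with that median and, behind it, the median of how far the bonds have come at its saddle points: a 1,3-dipolar cycloaddition of an azomethine imine to an alkene, 120 steps: -37.5 kcal/mol, 31%; this step's class, 251 steps: -30.8 kcal/mol, 33%; a loss of dihydrogen from a cyclohexa-1,4-diene to an arene, 45 steps: -3.4 kcal/mol, 47%. Over the steps of this step's class the bond in C6-C3's place is the further along at the saddle point in 97 of every 100, the one in C7-O8's place in 0; in 3 the two are level or no call can be made; in this step C6-C3 is the further along. In this step's class the bonds have come within 11 points of the class's median in eight of ten or more of the steps: so much to allow for on a next step of the class; less far the more downhill that next step is.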